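The forecaster had the structures of two reactants in view, along with the list of bonds that change, the level, the medium and the question asked; no number of the calculation was available to it. Of the two molecules, partner A is `C[CH2:4][CH2:3][OH:8]`, which bears C3, C4, H8 and O8, and partner B is `C=C[CH:1]=[O:9]`, which bears C1 and O9. In partner A, C3 carries O8 and is joined to C4, and C4 carries a methyl group. In partner B, C1 is the carbonyl carbon with O9 attached, and it also bears a vinyl group. Reading the structures, C4-C1 forms, H8-O9 forms, C3-C4 breaks and O8-H8 breaks, and the reacting atoms C1, O9, H8, O8, C3 and C4 form a ring of six atoms at the transition state. C3-O8 rises to a double bond and C1-O9 drops to a single bond, giving `C=O` and `C=CC(O)CC`.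

The forecaster reasoned that moving an alkyl carbon between two centres would be far harder than moving hydrogen. It argued that C4 would have to be bound to two centres at once through directional orbitals, and that both partial bonds at C4 would be long and weak at the saddle. The hydrogen transfer between the two oxygens should be the easy part, and it should stand roughly midway at the saddle. The forecaster judged that neither the vinyl group on C1 nor the alkyl group on C3 would offer much relief. It expected the two ends of the step to be nearly balanced in energy, since the same set of bonds would be exchanged. The forecaster concluded that the transition state would be central. C3-C4 should be stretched at that point, and O8-H8 should be moderately lengthened. The barrier should be set by the alkyl transfer.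

The frontier orbitals of the two molecules offer a starting point in the calculation: the gap from the HOMO of partner A to the LUMO of partner B at B3LYP-D3(BJ)/def2-SVP, 5.3 eV, is smaller than the gap from the HOMO of partner B to the LUMO of partner A at B3LYP-D3(BJ)/def2-SVP, 8.4 eV. For the energies that come next, unless something else is named, an energy here is an electronic energy at ωB97M-V/def2-TZVP on geometries from B3LYP-D3(BJ)/def2-SVP in the gas phase, and a barrier is counted from the complex of the two partners. The climb from the complex comes out as a barrier in electronic energy above the complex of the two partners at ωB97M-V/def2-TZVP//B3LYP-D3(BJ)/def2-SVP in the gas phase that comes to 78.4 kcal/mol. The blind forecast of 57.0 kcal/mol for the barrier in electronic energy above the complex of the two partners at ωB97M-V/def2-TZVP//B3LYP-D3(BJ)/def2-SVP in the gas phase was 21.4 kcal/mol too low. The full step carries a 10.6 kcal/mol reaction energy in electronic energy between the minima at the two ends of the path at ωB97M-V/def2-TZVP//B3LYP-D3(BJ)/def2-SVP in the gas phase, and the path runs in one stage. At this level, the step between these minima is more uphill than the near balance that the forecaster expected.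

Geometry is the next question. The carbon-carbon bond that breaks runs from C3-C4 at 1.53 Å at the reactant end of the path to C3-C4 at 2.18 Å at the transition state. The forecast of 2.15 Å for C3-C4 was 0.03 Å too short, which counts as a hit. At the oxygen that gives up its hydrogen, the optimised structures have O8-H8 at 0.98 Å at the reactant end of the path and O8-H8 at 1.30 Å at the transition state. The forecast of 1.18 Å for O8-H8 was 0.12 Å too short. The two new bonds stand at C4-C1 at 2.29 Å and H8-O9 at 1.10 Å. Their end points are C4-C1 at 1.54 Å at the product end of the path and H8-O9 at 0.97 Å.

Electron counts and bond orders describe the same saddle, and the charges are IAO charges and the bond orders are of Wiberg's kind, in the IAO basis, at B3LYP-D3(BJ)/def2-SVP. The migrating carbon appears as C4 with a charge of -0.24 e at the reactant end of the path and C4 with a charge of -0.34 e at the transition state. The carbon that receives it appears as C1 with a charge of 0.26 e at the reactant end of the path and C1 with a charge of 0.18 e at the transition state. Among the bonds to the ring atoms, the bond order of H8-O9 at the transition state, 0.54, is larger than that of C4-C1, 0.38, and the bond order of O8-H8 at the transition state, 0.32, is smaller than that of C3-C4, 0.42. The two carbon-oxygen bonds show a bond order of 1.47 for C3-O8 at the transition state and a bond order of 1.34 for C1-O9.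

How far has each bond come? On the new bonds, C4-C1 has covered 39% of the way to its product bond order, and H8-O9 has covered 62% of the way to its product bond order. On the breaking bonds, C3-C4 has covered 58% of the way to its product bond order, and O8-H8 has covered 64% of the way to its product bond order. Across the set, the four forming and breaking bonds have made 56% of their change in bond order on average, and the calculation adds a synchronicity of 0.90 at the transition state. The blind forecast that the transition state would be central holds: this is a central transition state.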